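`c1cc([C:8](=[CH2:1])/[CH:2]=[CH:7]\[CH3:4])ccn1`

H4-C4 breaks and H4-C1 forms: one hydrogen leaves the methyl carbon C4 and arrives at the methylene carbon C1. That is the whole exchange of sigma bonds in `c1cc([C:8](=[CH2:1])/[CH:2]=[CH:7]\[CH3:4])ccn1>>c1cc(/[C:8]([CH3:1])=[CH:2]/[CH:7]=[CH2:4])ccn1`.

What has to happen to the carbon chain between the two ends? In the reactant `[CH2:1]=[C:8](/[CH:2]=[CH:7]\[CH3:4])c1ccncc1` the chain runs C1, C8, C2, C7, C4, with double bonds drawn at C8-C1 and C7-C2. In the product `[CH2:4]=[CH:7]/[CH:2]=[C:8](\[CH3:1])c1ccncc1` the double bonds are drawn at C2-C8 and C4-C7. C8-C1 drops to a single bond and C7-C2 drops to a single bond, while C2-C8 rises to a double bond and C4-C7 rises to a double bond. The pyridyl ring stays on C8 on both sides of the arrow, and C1 ends as a methyl group.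

How high is the saddle point of this hydrogen shift, and where does the product lie against the reactant? A convention is needed here: what follows is electronic energy at B3LYP-D3(BJ)/def2-SVP in the gas phase wherever nothing else is named, with each barrier counted from the reactant at its lowest located minimum. For the climb, the optimised structures yield a barrier in electronic energy above the reactant at its lowest located minimum at B3LYP-D3(BJ)/def2-SVP in the gas phase that comes to 32.6 kcal/mol. Across the step the calculation finds a reaction energy in electronic energy between the separate, relaxed molecules of the two sides at B3LYP-D3(BJ)/def2-SVP in the gas phase that comes to -3.5 kcal/mol.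

What do the same geometries give when the dispersion term is left off and another double-zeta basis set is taken? A single point returns a barrier in electronic energy above the reactant at its lowest located minimum at B3LYP/6-31G(d)//B3LYP-D3(BJ)/def2-SVP in the gas phase that comes to 33.4 kcal/mol. Against the geometry's own level, in electronic energy in the gas phase, the change from B3LYP-D3(BJ)/def2-SVP to B3LYP/6-31G(d)//B3LYP-D3(BJ)/def2-SVP moves the barrier, counted from the reactant at its lowest located minimum, by 0.9 kcal/mol, which counts as about the same.

What comes of keeping the name of the method and taking the triple-zeta basis set? Here the result is a barrier in electronic energy above the reactant at its lowest located minimum at B3LYP-D3(BJ)/def2-TZVP//B3LYP-D3(BJ)/def2-SVP in the gas phase that comes to 34.0 kcal/mol. Put beside the starting value, in electronic energy in the gas phase, the change from B3LYP-D3(BJ)/def2-SVP to B3LYP-D3(BJ)/def2-TZVP//B3LYP-D3(BJ)/def2-SVP raises the barrier, counted from the reactant at its lowest located minimum, by 1.4 kcal/mol.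

Which numbers come from the two remaining levels with that triple-zeta basis set? One of them has a barrier in electronic energy above the reactant at its lowest located minimum at M06-2X/def2-TZVP//B3LYP-D3(BJ)/def2-SVP in the gas phase that comes to 36.4 kcal/mol, and in electronic energy in the gas phase, the change from B3LYP-D3(BJ)/def2-SVP to M06-2X/def2-TZVP//B3LYP-D3(BJ)/def2-SVP raises the barrier, counted from the reactant at its lowest located minimum, by 3.8 kcal/mol. The other has a barrier in electronic energy above the reactant at its lowest located minimum at ωB97X-D/def2-TZVP//B3LYP-D3(BJ)/def2-SVP in the gas phase that comes to 36.3 kcal/mol, and in electronic energy in the gas phase, the change from B3LYP-D3(BJ)/def2-SVP to ωB97X-D/def2-TZVP//B3LYP-D3(BJ)/def2-SVP raises the barrier, counted from the reactant at its lowest located minimum, by 3.7 kcal/mol.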